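`Fc1ccc([CH2:4]/[CH:7]=[CH:8]\[CH:2]=[CH:1]/[CH:5]=[CH2:9])cc1>>Fc1ccc(/[CH:4]=[CH:7]/[CH:8]=[CH:2]\[CH:1]=[CH:5]/[CH3:9])cc1`

`C1CC([CH2:4]/[CH:7]=[CH:8]\[CH:2]=[CH:1]/[CH:5]=[CH2:9])C1>>C1CC(/[CH:4]=[CH:7]/[CH:8]=[CH:2]\[CH:1]=[CH:5]/[CH3:9])C1`

The pair shown is made of two reactions of a single class: from left to right as drawn, a [1,7]-sigmatropic hydrogen shift each time.

The two structures differ in a single group, the one on C4: the 4-fluorophenyl member carries a benzene ring with fluorine para to C4, and the cyclobutyl member carries a four-membered carbocycle. On the left-hand side of each reaction stands an open chain of seven carbon atoms in the sequence C4, C7, C8, C2, C1, C5, C9. C4 is a saturated carbon bearing the group, H4 and one further hydrogen, and the chain holds three double bonds and ends in a methylene at C9. On the right-hand side of each reaction, the former H4 stands on C9, which is now a methyl end, and C4 bears the group and one hydrogen. The H4-C9 bond forms and the H4-C4 bond breaks. C4-C7, C8-C2 and C1-C5 each rise to a double bond. C7-C8, C2-C1 and C5-C9 each drop to a single bond. In both members and on both sides, the group is attached directly to C4, an atom whose bonds change, at the end of the chain opposite C9.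

A difference of 1.0 kcal/mol or less is too close to call; above that, the lower reaction energy is the more negative or less positive one; the structures of reactants and products were optimised once, in the gas phase, and both media use them; the level B3LYP-D3(BJ)/def2-SVP and electronic energy are common to the four reaction energies; for both members the reaction energy is taken between the reactant and the product, each at its lowest located minimum, right-hand side less left-hand side.

In the gas phase the 4-fluorophenyl member shows a reaction energy of -7.8 kcal/mol, the cyclobutyl member one of -3.4 kcal/mol, so that the 4-fluorophenyl member lies 4.4 kcal/mol lower.

The 4-fluorophenyl member's reaction energy in a conductor-like polarizable continuum model of acetonitrile amounts to -8.0 kcal/mol, the cyclobutyl member's to -3.5 kcal/mol, so that the 4-fluorophenyl member lies 4.5 kcal/mol lower.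

The difference, the cyclobutyl member's reaction energy less the 4-fluorophenyl member's, is what a formal exchange would cost or give: the cyclobutyl member's reaction forwards together with the 4-fluorophenyl member's backwards.

From the gas phase to the conductor-like model of acetonitrile, -0.2 kcal/mol is the shift of the 4-fluorophenyl member's reaction energy and -0.1 kcal/mol that of the cyclobutyl member's; the difference was +4.4 kcal/mol and becomes +4.5 kcal/mol: a change of 0.1 kcal/mol.

From 63 reactions of this class 140 pairs were formed and counted: by size, reaction energies shift by 0.2 kcal/mol in the median and differences change by 0.2 kcal/mol; eight in ten differences change by no more than 0.6 kcal/mol; for the 90 pairs that can be ranked in the gas phase, the ranking in the conductor-like model of acetonitrile is the same in 87, reversed in none and too close to call in 3; this pair was itself counted.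

In the case of one more pair from this class, take the difference as it stands in the gas phase and use that value in the conductor-like model of acetonitrile: eight pairs out of ten stay within 0.6 kcal/mol; of the 90 ranked pairs the ranking survives in 87; for a single reaction energy the median shift, 0.2 kcal/mol, is not above the 0.2 kcal/mol by which a difference changes; the accuracy of the continuum model is not what these counts test.

The rule, applied to this pair, misses by 0.1 kcal/mol, within the 0.6 kcal/mol allowed; the 4-fluorophenyl member stays the lower member, in the gas phase and in the conductor-like model of acetonitrile.

How often such an estimate holds was counted on some computed cases of the class; for further cases it may hold less often.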